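`COC[C@@H:8]1[CH2:3][C:1](=O)[CH2:9]1`

Take C3-C8 and C9-C1, the two bonds that have to break in this reaction: `COC[C@@H:8]1[CH2:3][C:1](=O)[CH2:9]1>>COC[CH:8]=[CH2:9].O=[C:1]=[CH2:3]`. The step drawn here, read from left to right, is a [2+2] cycloreversion of a cyclobutanone to a ketene and an alkene. What are you looking at on the left? One molecule, `COC[CH:8]1[CH2:3][C:1](=O)[CH2:9]1`, with a four-membered ring of C1, C3, C8 and C9. C1 is the carbonyl carbon, bonded to C3 and C9, and both of these are methylene carbons. C8 lies between C3 and C9, carries one hydrogen and bears a methoxymethyl group. And on the right? Two molecules. The ketene `[CH2:3]=[C:1]=O` is built from C1 and C3, and here C3-C1 rises to a double bond. The alkene `[CH2:9]=[CH:8]COC`, an allyl methyl ether, is built from C8 and C9, and here C8-C9 rises to a double bond. Does a bond appear between atoms that were apart in the ring? None does: the two atoms of each new double bond are neighbours in the ring already. Each reaction energy is taken between the separate, relaxed molecules of the two sides; all energies are electronic energies in the gas phase; the two levels differ in how the energy is computed, not in the structures: the geometries are those of B3LYP-D3(BJ)/def2-SVP. At M06-2X/def2-TZVP this step's reaction energy is 25.6 kcal/mol; at ωB97M-V/def2-TZVP it is 27.9 kcal/mol, a shift of +2.3 kcal/mol. Among the 53 steps counted for this class, the median shift is +2.3 kcal/mol and eight of ten fall between +2.0 kcal/mol and +2.7 kcal/mol; this step, one of those counted, lies inside that span. With a further step of this class in hand, the class's rule gives that step's reaction energy at ωB97M-V/def2-TZVP as the one at M06-2X/def2-TZVP plus 2.3 kcal/mol, with a margin of 0.4 kcal/mol, that span's farthest reach from its median; it is the shift's spread that the margin measures: how near either level comes to the true value is another matter. Worked on this step, 25.6 kcal/mol plus 2.3 kcal/mol makes 27.9 kcal/mol: the value at ωB97M-V/def2-TZVP, to the tenth.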